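I start with the drawing. `CO[C:9]1=[CH:1][CH:7]=[CH:4][C@@H:2]1[SiH3:8]` is a five-membered ring. The silicon sits on C2, the one saturated ring carbon. C9 is its neighbour in the ring, and C9 carries the methoxy group. `CC(=O)OC[C:9]1=[CH:1][CH:7]=[CH:4][C@@H:2]1[SiH3:8]` has the same ring and the same silicon on C2, and here C9 carries the acetoxymethyl group. That is the one change. I write the step out: `CO[C:9]1=[CH:1][CH:7]=[CH:4][C@@H:2]1[SiH3:8]>>CO[C@@:9]1([SiH3:8])[CH:1]=[CH:7][CH:4]=[CH:2]1`. Si8-C9 forms. Si8-C2 breaks. C2-C4 rises to a double bond. C1-C7 rises to a double bond. C9-C1 drops to a single bond. C7-C4 drops to a single bond. So the varied group stands on a reacting atom itself, the one that gains the silicon.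

Now what one would expect from these structures. The forecaster reasoned that the acetoxymethyl group would touch the ring only weakly. It thought the methylene would insulate the ester from the ring. The forecaster argued that the methoxy lone pair would conjugate with the diene and lower the reactant. It expected that conjugation to be lost as C9 pyramidalised. It reasoned that the lone pair would then sit beside a ring gathering negative charge. The forecaster concluded that the acetoxymethyl member would have the lower barrier. It guessed a figure for the gap as well.

What follows is electronic energy at ωB97M-V/def2-TZVP on geometries from B3LYP-D3(BJ)/def2-SVP in the gas phase wherever nothing else is named, with each barrier counted from the reactant at its lowest located minimum. The blind forecast that the acetoxymethyl member would have the lower barrier holds: the barrier in electronic energy above the reactant at its lowest located minimum at ωB97M-V/def2-TZVP//B3LYP-D3(BJ)/def2-SVP in the gas phase for the acetoxymethyl member, 14.1 kcal/mol, is lower than that for the methoxy member, 19.3 kcal/mol. On the size of the gap, the blind forecast of 2.5 kcal/mol for the gap by which the acetoxymethyl member would lie below the other, both barriers taken in electronic energy above the reactant at its lowest located minimum at ωB97M-V/def2-TZVP//B3LYP-D3(BJ)/def2-SVP in the gas phase, came out 2.7 kcal/mol too small. In the calculation, the barrier in electronic energy above the reactant at its lowest located minimum at ωB97M-V/def2-TZVP//B3LYP-D3(BJ)/def2-SVP in the gas phase of the acetoxymethyl member lies 5.2 kcal/mol below that of the methoxy member.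

Now I go to the transition states and take the bonds one at a time. The bond orders are of Wiberg's kind, in the IAO basis, at B3LYP-D3(BJ)/def2-SVP. The group stands on C9. The bond to ask about is Si8-C9, the new bond. The methoxy member shows Si8-C9 at 2.13 Å and Si8-C2 at 2.24 Å at the transition state of the methoxy member. The acetoxymethyl member shows Si8-C9 at 2.15 Å and Si8-C2 at 2.20 Å at the transition state of the acetoxymethyl member. The two members are about the same in the Si8-C9 distance, the share of its change in bond order that Si8-C9 has made and the share of its change in bond order that Si8-C2 has made, all at the transition state.

I turn to Si8-C2, the bond that breaks. Si8-C2 at the transition state of the acetoxymethyl member, 2.20 Å, is shorter than that bond at the transition state of the methoxy member, 2.24 Å.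

Where does the step end? Both products carry the silicon and the group on C9. The reaction energy in electronic energy between the separate, relaxed molecules of the two sides at ωB97M-V/def2-TZVP//B3LYP-D3(BJ)/def2-SVP in the gas phase for the methoxy member, 14.1 kcal/mol, is higher than that for the acetoxymethyl member, 2.5 kcal/mol.

One last look at the two barriers: the barrier in electronic energy above the reactant at its lowest located minimum at B3LYP-D3(BJ)/def2-SVP in the gas phase for the acetoxymethyl member, 16.6 kcal/mol, is lower than that for the methoxy member, 20.9 kcal/mol.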